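How does this fluorinated silyl diene reorganise its bonds, and how high is the climb on the way?

Good question; let us take it slowly, and in the order the atoms give it. Read the drawing first: `C[Si](C)(C)[C:1]([C@H:5](F)[CH2:8][CH:7]=[CH2:4])=[CH2:6]>>C[Si](C)(C)/[C:1](=[CH:5]/F)[CH2:6][CH2:4][CH:7]=[CH2:8]`. The trimethylsilyl group sits on C1, and the fluorine sits on C5, the carbon next to it. C1 also carries the methylene end C6 through a double bond. C5 is joined to C8, a methylene, and C8 is joined to C7, which is double-bonded to the methylene end C4. Those six atoms, C6, C1, C5, C8, C7 and C4, form one unbroken chain in the reactant. Compare the two sides of the drawing: the new bond C4-C6 forms between the two methylene ends, and C8-C5 breaks. C5-C1 and C7-C8 each rise to a double bond, while C4-C7 and C1-C6 each drop to a single bond. As drawn, from left to right, this step is a Cope rearrangement.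

What might one foresee from these structures alone? The forecaster reasoned that the fluorine would weaken the C8-C5 bond on its own carbon and make that cleavage easier. It expected C8-C5 to change before C4-C6 for that reason. The forecaster expected an exothermic step and an early transition state to go with it. It expected the bonds to change in one stage, through a single saddle. The forecaster also reasoned that fluorine and silicon would ease the cleavage and so make the barrier easier to cross.

Now leave those guesses behind and follow the path from the reactant end. Here the level is B3LYP-D3(BJ)/def2-SVP in the gas phase, energies are told in electronic energy and a barrier is measured from the minimum at the reactant end of the path, save where something else is named. The charges are IAO charges and the bond orders are of Wiberg's kind, in the IAO basis. The bonds to watch on the climb are C4-C6 and C8-C5. Once 27% of the stretch of the path in which the bonds change lies behind, the electronic energy at B3LYP-D3(BJ)/def2-SVP in the gas phase has come to 22.0 kcal/mol above the minimum at the reactant end of the path; C4-C6 measures 2.27 Å (bond order 0.19), C8-C5 measures 1.73 Å (0.83).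

Where does the transition state lie? The transition state is reached at 53% of the stretch of the path in which the bonds change. Turn to C4-C6 and C8-C5 at that saddle. Once 53% of the stretch of the path in which the bonds change lies behind, the electronic energy at B3LYP-D3(BJ)/def2-SVP in the gas phase has come to 32.3 kcal/mol above the minimum at the reactant end of the path; C4-C6 measures 2.03 Å (bond order 0.51), C8-C5 measures 2.02 Å (0.49). On its position, the blind forecast that the transition state would be early does not hold: judged by how far the bond changes have come at the transition state, 51% on average (under 40% early, over 60% late), the transition state is central; the per cent of the stretch says where it lies on the way, which is another measure.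

Do C4-C6 and C8-C5 change together or one after the other? C4-C6 has made half of its change by 52% of the stretch of the path in which the bonds change, and C8-C5 has made half of its change by 53% of that stretch. The blind forecast that C8-C5 would change before C4-C6 along the path stays open: the calculation does not settle it. For the overall course, the forecast that the path would run in one stage holds: along the path the bonds change in one stage.

How high is the saddle above the reactant end? The calculation finds a barrier that comes to 37.3 kcal/mol above the minimum at the reactant end of the path, in electronic energy at ωB97M-V/def2-TZVP//B3LYP-D3(BJ)/def2-SVP in the gas phase. Beside it stands a barrier that comes to 32.3 kcal/mol above the minimum at the reactant end of the path, in electronic energy at B3LYP-D3(BJ)/def2-SVP in the gas phase. The blind forecast of 30.0 kcal/mol for the barrier in electronic energy above the minimum at the reactant end of the path at B3LYP-D3(BJ)/def2-SVP in the gas phase turned out 2.3 kcal/mol too low.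

The path goes on beyond the point at 53% of the stretch of the path in which the bonds change: the energy there is still 33.8 kcal/mol above the minimum at the product end of the path. The step as a whole has a reaction energy that comes to -1.5 kcal/mol between the minima at the two ends of the path, in electronic energy at B3LYP-D3(BJ)/def2-SVP in the gas phase.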